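`C1CC1[C@@H]1C[C@H:3]2[CH:8]=[CH:7][C@@H:4]1[N:6]=[N:5]2`

The drawn reactant is a bicyclic skeleton with C3 and C4 as its bridgeheads. C3 carries N5 and C4 carries N6, and the two nitrogens are joined by a double bond. A second bridge is the alkene, with C8 attached to C3 and C7 attached to C4. The third bridge has two carbons: a methylene next to C3, and next to C4 a ring carbon that carries the cyclopropyl group. The step as drawn is `C1CC1[C@@H]1C[C@H:3]2[CH:8]=[CH:7][C@@H:4]1[N:6]=[N:5]2>>C1CC1[C@@H]1C[CH:3]=[CH:8][CH:7]=[CH:4]1.[N:5]#[N:6]`.

The step drawn here, read from left to right, is a retro-Diels-Alder loss of dinitrogen from the bicyclic adduct of an azine and an alkene.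

C3-N5 and N6-C4 break, and the two nitrogens leave as dinitrogen. In the six-membered carbon ring that stays behind, C3-C8 and C4-C7 rise to double bonds while C7-C8 drops to a single bond.

From these structures the forecaster mistakenly took the two breaking bonds to lie parallel to the alkene bridge, though they stand at an angle to it and line up only roughly with its p orbitals. The forecaster reasoned that the overlap for the new pi bonds should then build smoothly. The forecaster judged the cyclopropyl group and the methylene to be spectators for both energies. It expected the gain of the nitrogen-nitrogen triple bond to give the step a strong driving force. It expected a further gain as the cage opened to a conjugated diene.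

Energies are given in electronic energy at ωB97M-V/def2-TZVP//B3LYP-D3(BJ)/def2-SVP in the gas phase, unless something else is named, and a barrier is counted from the reactant at its lowest located minimum.

How high is the climb? For the saddle point, the calculation finds a barrier in electronic energy above the reactant at its lowest located minimum at ωB97M-V/def2-TZVP//B3LYP-D3(BJ)/def2-SVP in the gas phase that comes to 10.3 kcal/mol. The blind forecast of 20.0 kcal/mol for the barrier in electronic energy above the reactant at its lowest located minimum at ωB97M-V/def2-TZVP//B3LYP-D3(BJ)/def2-SVP in the gas phase was 9.7 kcal/mol too high.

The reactant here is one molecule, so the count has no separated partners to start from. The end of the path offers a starting point of its own, and from there the saddle point stands at a barrier in electronic energy above the minimum at the reactant end of the path at ωB97M-V/def2-TZVP//B3LYP-D3(BJ)/def2-SVP in the gas phase that comes to 10.3 kcal/mol.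

The geometries can stay fixed while the energy is evaluated anew. The barrier in electronic energy above the reactant at its lowest located minimum in the gas phase, always with the saddle point and the minima on both sides as optimised at B3LYP-D3(BJ)/def2-SVP, comes to 6.8 kcal/mol at B3LYP-D3(BJ)/def2-SVP, 11.8 kcal/mol at ωB97X-D/def2-SVP, 10.6 kcal/mol at ωB97X-D/def2-TZVP and 10.3 kcal/mol at ωB97M-V/def2-TZVP. Two shifts can be read against the level that supplied the geometries. Going from B3LYP-D3(BJ)/def2-SVP to ωB97X-D/def2-SVP//B3LYP-D3(BJ)/def2-SVP, in electronic energy in the gas phase, raises the barrier, counted from the reactant at its lowest located minimum, by 5.0 kcal/mol. In the same way, going from B3LYP-D3(BJ)/def2-SVP to ωB97X-D/def2-TZVP//B3LYP-D3(BJ)/def2-SVP, in electronic energy in the gas phase, raises the barrier, counted from the reactant at its lowest located minimum, by 3.8 kcal/mol.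

The step leads to the diene and dinitrogen. The path ends with a -39.2 kcal/mol reaction energy in electronic energy between the minima at the two ends of the path at ωB97M-V/def2-TZVP//B3LYP-D3(BJ)/def2-SVP in the gas phase. The same path also carries a -36.9 kcal/mol reaction energy in electronic energy between the minima at the two ends of the path at B3LYP-D3(BJ)/def2-SVP in the gas phase. The separated products show a -37.5 kcal/mol reaction energy in electronic energy between the separate, relaxed molecules of the two sides at ωB97M-V/def2-TZVP//B3LYP-D3(BJ)/def2-SVP in the gas phase. The blind forecast of -52.0 kcal/mol for the reaction energy in electronic energy between the separate, relaxed molecules of the two sides at ωB97M-V/def2-TZVP//B3LYP-D3(BJ)/def2-SVP in the gas phase was 14.5 kcal/mol too low.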